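The groups around the reacting atoms can be read off the drawing, `CO[C:1]1=[C:9](C)[C@@:7]2(F)[C:10](=O)[O:6][C@@H:8]1[CH:11]=[CH:3]2>>O=[C:10]=[O:6].CO[c:1]1[cH:8][cH:11][cH:3][c:7](F)[c:9]1C`. The bridgehead C7 carries a fluorine and is bonded to the lactone carbonyl carbon C10. The other bridgehead, C8, bears one hydrogen and the ring oxygen O6. Next to C7 stands C9 with its methyl group. Next to C8 stands C1 with its methoxy group, and C9-C1 is drawn as a double bond. The other double bond of the ring is C3-C11.

What has to change? C7-C10 breaks and C8-O6 breaks, and C10 leaves with its two oxygens as carbon dioxide. The remaining ring is a benzene ring bearing the methoxy group, the methyl group and the fluorine. As drawn, from left to right, this step is a retro-Diels-Alder loss of carbon dioxide from the bicyclic adduct of a 2-pyrone and an alkyne.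

How high should the climb be? From the structures one would expect a moderate barrier. The forecaster reasoned that the emerging benzene ring should stabilize the partly broken ring. The barrier should therefore lie beneath that of a step giving a simple diene.

And how much energy should the step release? The forecaster expected a strongly downhill reaction energy. It reasoned that the gain of the benzene ring and the formation of carbon dioxide would dominate it.

Now the calculation. The level is ωB97M-V/def2-TZVP//B3LYP-D3(BJ)/def2-SVP in the gas phase, the energies are given in electronic energy and a barrier is counted from the reactant at its lowest located minimum, unless something else is named. The saddle point comes with an 18.7 kcal/mol barrier at ωB97M-V/def2-TZVP//B3LYP-D3(BJ)/def2-SVP in the gas phase, in electronic energy, above the reactant at its lowest located minimum. The blind forecast of 27.0 kcal/mol for the barrier in electronic energy above the reactant at its lowest located minimum at ωB97M-V/def2-TZVP//B3LYP-D3(BJ)/def2-SVP in the gas phase lies 8.3 kcal/mol over the calculated value.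

From where else can the count start? The path's own end offers an 18.7 kcal/mol barrier at ωB97M-V/def2-TZVP//B3LYP-D3(BJ)/def2-SVP in the gas phase, in electronic energy, above the minimum at the reactant end of the path.

What do other levels make of the same geometries? The barrier in electronic energy above the reactant at its lowest located minimum in the gas phase, always with the saddle point and the minima on both sides as optimised at B3LYP-D3(BJ)/def2-SVP, comes to 13.7 kcal/mol at B3LYP-D3(BJ)/def2-SVP, 15.9 kcal/mol at PBE0-D3(BJ)/def2-TZVP, 17.5 kcal/mol at ωB97X-D/def2-TZVP and 18.7 kcal/mol at ωB97M-V/def2-TZVP. Set against B3LYP-D3(BJ)/def2-SVP, PBE0-D3(BJ)/def2-TZVP//B3LYP-D3(BJ)/def2-SVP raises the barrier, counted from the reactant at its lowest located minimum, by 2.2 kcal/mol; both barriers are in electronic energy in the gas phase. Likewise, set against B3LYP-D3(BJ)/def2-SVP, ωB97X-D/def2-TZVP//B3LYP-D3(BJ)/def2-SVP raises the barrier, counted from the reactant at its lowest located minimum, by 3.8 kcal/mol; both barriers are in electronic energy in the gas phase.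

Where does the step lead? The path closes with a reaction energy of -53.4 kcal/mol at ωB97M-V/def2-TZVP//B3LYP-D3(BJ)/def2-SVP in the gas phase, in electronic energy, between the minima at the two ends of the path. The calculation also has a reaction energy of -59.4 kcal/mol at B3LYP-D3(BJ)/def2-SVP in the gas phase, in electronic energy, between the minima at the two ends of the path. The step then yields a reaction energy of -49.7 kcal/mol at ωB97M-V/def2-TZVP//B3LYP-D3(BJ)/def2-SVP in the gas phase, in electronic energy, between the separate, relaxed molecules of the two sides. The blind forecast of -58.0 kcal/mol for the reaction energy in electronic energy between the separate, relaxed molecules of the two sides at ωB97M-V/def2-TZVP//B3LYP-D3(BJ)/def2-SVP in the gas phase lies 8.3 kcal/mol under the calculated value.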